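Which atoms change their bonds in `C[N-:8][N+:3]#[C:7]c1ccc(F)cc1.Br[C:2]#[CH:9]>>C[n:8]1[n:3][c:7](-c2ccc(F)cc2)[cH:9][c:2]1Br`, and what does each of them carry?

The ring in which the bonds change at the saddle point has five atoms: N8, N3 and C7 from one molecule, C9 and C2 from the other. As drawn, from left to right, this step is a 1,3-dipolar cycloaddition of a nitrile imine to an alkyne.

The nitrile imine, `C[N-:8][N+:3]#[C:7]c1ccc(F)cc1`, is an open chain of three heavy atoms, N8, N3 and C7. N8 carries a methyl group and a formal negative charge. N3 stands in the middle of the chain with a formal positive charge, joined to N8 by a single bond and to C7 by a triple bond. C7 carries a para-fluorophenyl group, the one ring in either reactant. The alkyne, `Br[C:2]#[CH:9]`, is two carbons joined by a triple bond: C2 carries bromine and C9 carries hydrogen.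

Two bonds form, one at each end of the chain. C7-C9 forms between the carbon with the aryl group and the carbon with hydrogen. N8-C2 forms between the nitrogen with the methyl group and the carbon with bromine. The two ends of the alkyne differ, and the reaction as drawn has this one orientation. C7-N3 is drawn triple in the reactant and double in the product. C9-C2 is likewise drawn triple in the reactant and double in the product. No bond breaks as drawn.

The product, `C[n:8]1[n:3][c:7](-c2ccc(F)cc2)[cH:9][c:2]1Br`, has one new ring of five atoms and neither formal charge. In it N3 carries no substituent, while the methyl group, the para-fluorophenyl group, hydrogen and bromine stay on N8, C7, C9 and C2.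

Both barriers count from the separated molecules, at B3LYP-D3(BJ)/def2-SVP in the gas phase, with geometries and harmonic frequencies of that level; in this class two molecules meet at the saddle point. Vibrations keep half a quantum each even at absolute zero: the zero-point energy; its change on the way to the saddle point goes into the barrier. A correction of +0.6 kcal/mol leads from 3.3 kcal/mol in electronic energy to 3.9 kcal/mol with zero-point energy. Four in five of 108 counted reactions of the class show a correction from +0.5 kcal/mol to +1.1 kcal/mol, median +0.8 kcal/mol. Among these reactions a correction of +0.8 kcal/mol brought the electronic barrier to the one with zero-point energy, within a margin of 0.3 kcal/mol, in at least four cases in five. Here: 4.1 kcal/mol by the sum, 3.9 kcal/mol by the calculation: 0.2 kcal/mol apart, inside the margin.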